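In the reaction `C[C:4]1=[C:3](c2cccc(F)c2)[CH2:5][S:6](=O)(=O)[CH2:9]1>>C[C:4]([C:3](c1cccc(F)c1)=[CH2:5])=[CH2:9].O=[S:6]=O`, C4 carries a methyl group and C3 a phenyl ring with a fluorine atom meta to the point of attachment. C3 and C4 are joined by a double bond, and neither of them bears a hydrogen atom. Next to C3 stands the methylene carbon C5, and next to C4 the methylene carbon C9. Both methylene carbons are bonded to S6, which also holds two oxygen atoms by double bonds, so a ring of five atoms closes through C3, C5, S6, C9 and C4. The aryl group lies on the carbon next to C5 and the methyl group on the carbon next to C9, so the two carbon-sulfur bonds are different as drawn.

On the product side stand two molecules. S6 departs with both oxygen atoms as sulfur dioxide, `O=[S:6]=O`. The four ring carbons stay in one chain, with the methyl and aryl groups on the carbons that held them, as the diene `[CH2:9]=[C:4](C)[C:3](=[CH2:5])c1cccc(F)c1`. Reading across the arrow, two bonds must break, C5-S6 and C9-S6. No new bond joins atoms that were apart, since the carbon skeleton has the same connections on both sides. The change among the carbons is one of bond order: C5-C3 rises to a double bond, C4-C9 rises to a double bond, and C3-C4 drops to a single bond. In the diene, the two double bonds end at the methylene carbons C5 and C9. How high is the barrier between these two ends of the path?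

No structure was relaxed in a solvent: each number there rests on single points at the gas-phase geometries and is set against the gas phase; energies are electronic, at B3LYP-D3(BJ)/def2-SVP, the barrier counted from the minimum at the reactant end of the path; 0.5 kcal/mol or less counts as about the same. In the calculation, the loss of sulfur dioxide from the ring carries a barrier of 20.6 kcal/mol in the gas phase. The conductor-like model raises the barrier by 2.3 kcal/mol in acetonitrile and raises it by 1.3 kcal/mol in toluene. SMD raises the barrier by 2.7 kcal/mol in acetonitrile and raises it by 1.6 kcal/mol in toluene. The conductor-like model and SMD lie within 0.5 kcal/mol of each other in the barrier, for each solvent. The charges are IAO charges. The labelled atoms are the five ring atoms as drawn, C3, C4, C5, C9 and S6: at S6 the bonds C5-S6 and C9-S6 break, C5-C3 and C4-C9 rise to double bonds, and C3-C4 drops to a single bond. Signs aside, the labelled atoms bear 0.61 e less charge at the transition state than at the reactant end of the path. Of every 100 steps computed alike whose labelled atoms bear over 0.10 e less charge, signs aside, at the transition state, acetonitrile in the conductor-like model lowers the barrier in 31, leaves it about the same in 36 and raises it in 33: this step is one of the 33 with the higher barrier; in SMD acetonitrile raises this step's barrier. This step's gas-phase barrier is better taken from ωB97M-V/def2-TZVP, which on the same geometries gives 35.0 kcal/mol.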